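`CO[CH:3]=[C:9]=O.C1CO[CH:5]=[CH:6]C1`

Which atoms react in this step, what stands on each of them, and how high is its barrier?

A methoxy group sits on C3 of `CO[CH:3]=[C:9]=O`; C3 also carries one hydrogen and is double-bonded to C9, the carbon that bears the carbonyl oxygen. In `C1CO[CH:5]=[CH:6]C1`, the ring oxygen sits on C5, a methylene group of the ring sits on C6, and each of these two alkene carbons carries one hydrogen. The drawn product is `CO[C@@H:3]1[C:9](=O)[C@H:5]2OCCC[C@@H:6]12`. The step drawn here, read from left to right, is a [2+2] cycloaddition of a ketene with an alkene to a cyclobutanone.

The alkene partner is a six-membered ring holding one oxygen atom. Two bonds form: C3-C6 joins the methoxy-bearing carbon to the alkene carbon that carries the methylene group, and C9-C5 joins the carbonyl carbon to the alkene carbon that carries the ring oxygen. C3-C9 drops to a single bond, and C5-C6 drops to a single bond. C3, C9, C5 and C6 make up a four-membered ring, which shares C5-C6 with the six-membered ring. C9 stands between C3 and C5, each of which bears an oxygen. C3, C5 and C6 are drawn with defined configuration.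

Every barrier here is an electronic energy at B3LYP-D3(BJ)/def2-SVP; barriers are heights above the separated molecules; a solvent model enters by single points alone, on the geometries optimised in the gas phase. In the gas phase this step's barrier is 12.1 kcal/mol; in a conductor-like polarizable continuum model of acetonitrile it is 9.4 kcal/mol; that makes a shift of -2.7 kcal/mol. Taking the 72 counted steps of the class together, eight of ten shifts lie from -5.8 kcal/mol to -1.8 kcal/mol, around a median of -3.5 kcal/mol; this step, itself counted, lies within that span. For a further step that belongs to this class, to get the barrier in the conductor-like model of acetonitrile, take 3.5 kcal/mol off the one in the gas phase, plus or minus 2.3 kcal/mol, the farthest that the span runs from its median; the margin is on the shift alone, not on how true the continuum model is; the margin of this class is larger than half of its median shift (2.3 kcal/mol against 3.5 kcal/mol): in eight of ten counted steps the barrier shifts the same way, by -5.8 kcal/mol at one end and -1.8 kcal/mol at the other. Carried out on this step, the rule gives 12.1 kcal/mol less 3.5 kcal/mol, that is 8.6 kcal/mol; the barrier computed in the conductor-like model of acetonitrile is 9.4 kcal/mol, and that leaves 0.8 kcal/mol, inside the margin; had nothing been taken off, 2.7 kcal/mol would lie between the two.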